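`CC1(C)CC(=O)[N-:2][N+:1]1=[CH2:7].N#CC[N:8]=[CH2:9]`

We have two bonds to make on this board, C7-C9 and N2-N8, and here is the step as drawn: `CC1(C)CC(=O)[N-:2][N+:1]1=[CH2:7].N#CC[N:8]=[CH2:9]>>CC1(C)CC(=O)[N:2]2[N:1]1[CH2:7][CH2:9][N:8]2CC#N`. As drawn, no bond comes apart outright. C7-N1 drops to a single bond, and C9-N8 drops to a single bond.

Let us read the left-hand molecule slowly. It has a five-membered ring holding a carbonyl group, a ring methylene and a carbon with two methyl groups. In that ring N1 carries the formal plus charge and N2 the formal minus charge, with C7 as a methylene end on N1. The partner reads quickly: C9 is a methylene end doubly bonded to N8, and N8 bears the cyanomethyl group. On the right of the arrow the formal charges are gone, and a new ring runs through N1, C7, C9, N8 and N2.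

As drawn, from left to right, this step is a 1,3-dipolar cycloaddition of an azomethine imine to an imine. This way round is one of two ways in which these two partners could add; calculation alone does not settle which way such partners take in an experiment.

The saddle point on our board is the exo one, and three things are open about it. How high does it stand above the two separated molecules? How far does that number move when the structures stay fixed and only the level of theory changes? And where does the step end?

For everything that comes next, unless the sentence names something else, read every energy as electronic energy at ωB97M-V/def2-TZVP on geometries from B3LYP-D3(BJ)/def2-SVP in the gas phase and every barrier as measured from the separated molecules. In the calculation, the exo saddle point has a barrier of 11.4 kcal/mol in electronic energy above the separated molecules at ωB97M-V/def2-TZVP//B3LYP-D3(BJ)/def2-SVP in the gas phase.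

Now we leave the geometries alone and change the level. One set of structures, the saddle point and the minima on both sides as optimised at B3LYP-D3(BJ)/def2-SVP, gives a barrier in electronic energy above the separated molecules in the gas phase of 5.0 kcal/mol at B3LYP-D3(BJ)/def2-SVP, 13.7 kcal/mol at B3LYP/6-31G(d), 4.8 kcal/mol at B3LYP-D3(BJ)/6-31G(d), 2.9 kcal/mol at PBE0-D3(BJ)/def2-SVP and 11.4 kcal/mol at ωB97M-V/def2-TZVP.

Three of those values we hold against the level that supplied the geometries. Set against B3LYP-D3(BJ)/def2-SVP, B3LYP/6-31G(d)//B3LYP-D3(BJ)/def2-SVP raises the barrier, counted from the separated molecules, by 8.7 kcal/mol; both barriers are in electronic energy in the gas phase. Next on the board, set against B3LYP-D3(BJ)/def2-SVP, B3LYP-D3(BJ)/6-31G(d)//B3LYP-D3(BJ)/def2-SVP moves the barrier, counted from the separated molecules, by 0.2 kcal/mol: the two values count as about the same; both barriers are in electronic energy in the gas phase. Third, set against B3LYP-D3(BJ)/def2-SVP, PBE0-D3(BJ)/def2-SVP//B3LYP-D3(BJ)/def2-SVP lowers the barrier, counted from the separated molecules, by 2.1 kcal/mol; both barriers are in electronic energy in the gas phase.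

That brings us to where the step leads. The step has a reaction energy that comes to -5.7 kcal/mol in electronic energy between the minima at the two ends of the path at B3LYP-D3(BJ)/def2-SVP in the gas phase. It also has a reaction energy that comes to -9.5 kcal/mol in electronic energy between the minima at the two ends of the path at ωB97M-V/def2-TZVP//B3LYP-D3(BJ)/def2-SVP in the gas phase.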